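We begin at the reactant end, with both molecules whole and every bond as drawn. Here is the step on the board: `CC(=O)[CH:1]=[N+:4]=[N-:6].CC[C:9](C)=[S:8]>>CC[C@@:9]1(C)[N:6]=[N:4][C@@H:1](C(C)=O)[S:8]1`. As drawn, from left to right, this step is a 1,3-dipolar cycloaddition of a diazo compound to a thiocarbonyl group.

On the left stands `CC(=O)[CH:1]=[N+:4]=[N-:6]`. C1 carries one hydrogen and a carbonyl group with its methyl, and it is double-bonded to N4. N4 bears the formal positive charge and is double-bonded to N6, the terminal nitrogen, which bears the formal negative charge. On the right stands `CC[C:9](C)=[S:8]`. C9 carries an ethyl group and a methyl group and is double-bonded to S8.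

Now the other side of the arrow, `CC[C@@:9]1(C)[N:6]=[N:4][C@@H:1](C(C)=O)[S:8]1`. We trace its ring by hand: C1 to S8, S8 to C9, C9 to N6, N6 to N4, N4 back to C1. That makes a ring of five atoms. Two bonds form, C1-S8 and N6-C9, and each joins an atom of one molecule to an atom of the other. C1-N4 drops to a single bond. S8-C9 drops to a single bond. The formal charges on N4 and N6 are gone from the drawing, the carbonyl group stays on C1, and the ethyl and methyl groups stay on C9. C1 and C9 are both drawn as stereocentres.

To track the bonds we fix our terms: by bond order is meant the Wiberg bond order in the IAO basis, by charge the IAO charge. For the heights along the way, barriers are counted from the complex of the two partners; unless something else is named they are given in electronic energy, in the gas phase, at B3LYP-D3(BJ)/def2-SVP.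

We put our finger on C1-S8 and N6-C9 partway along: 27% into the stretch of the path in which the bonds change, the electronic energy at B3LYP-D3(BJ)/def2-SVP in the gas phase stands at 10.4 kcal/mol above the complex of the two partners; C1-S8 is 2.62 Å long (bond order 0.16), N6-C9 is 2.34 Å long (0.17).

Where does the transition state lie? The transition state lies at 46% of the stretch of the path in which the bonds change. How high does it stand? The calculation gives a 13.2 kcal/mol barrier in electronic energy above the complex of the two partners at B3LYP-D3(BJ)/def2-SVP in the gas phase. Beside it stands a 15.5 kcal/mol barrier in electronic energy above the complex of the two partners at ωB97M-V/def2-TZVP//B3LYP-D3(BJ)/def2-SVP in the gas phase.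

How far have the two forming bonds come there? The two forming bonds have made 37% of their change in bond order at the transition state, on average: by that measure (under 40% early, over 60% late) it is early; where it lies on the way, in per cent of the stretch, is another measure.

Do C1-S8 and N6-C9 change together, or one after the other? Along the path N6-C9 and C1-S8 change together. At what point of the stretch does each of the two pass the midpoint of its change? C1-S8 reaches half of its change at 56% of the stretch of the path in which the bonds change, and N6-C9 reaches half of its change at 56% of that stretch.

Then we look again at C1-S8 and N6-C9: 75% into the stretch of the path in which the bonds change, the electronic energy at B3LYP-D3(BJ)/def2-SVP in the gas phase stands at 4.3 kcal/mol above the complex of the two partners; C1-S8 is 2.18 Å long (bond order 0.70), N6-C9 is 1.80 Å long (0.72).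

At 75% of that stretch the path is not yet at its end: the energy there lies 17.5 kcal/mol above the minimum at the product end of the path. The step comes out with a reaction energy of -13.2 kcal/mol in electronic energy between the minima at the two ends of the path at B3LYP-D3(BJ)/def2-SVP in the gas phase. For steps of this kind the more reliable ωB97M-V/def2-TZVP puts the reaction energy about 8 kcal/mol lower than B3LYP-D3(BJ)/def2-SVP does, which would make it about -21 kcal/mol for this step.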